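`C[N-:2][N+:3]#[C:4]C(F)(F)F.C[C:8](C)=[CH:6]CC#N>>C[N:2]1[N:3]=[C:4](C(F)(F)F)[C:8](C)(C)[C@H:6]1CC#N`

`C[N-:2][N+:3]#[C:4]C(F)(F)F.COC(=O)O[CH:6]=[C:8](C)C>>COC(=O)O[C@H:6]1[N:2](C)[N:3]=[C:4](C(F)(F)F)[C:8]1(C)C`

One class holds both reactions shown: taken from left to right as drawn, either one is a 1,3-dipolar cycloaddition of a nitrile imine to an alkene.

The cyanomethyl member and the methoxycarbonyloxy member have the same nitrile imine on the left-hand side: a chain of N2, N3 and C4, with a methyl group on N2 and a trifluoromethyl group on C4. As drawn, N2 carries the negative charge, N3 carries the positive charge, and N3 and C4 share a triple bond. Beside it stands an alkene with a double bond between C6 and C8; C8 carries two methyl groups, and C6 carries one hydrogen and the group that varies. The right-hand side of each member is a single uncharged molecule, built around a five-membered ring of N2, N3, C4, C8 and C6.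

That ring has two new bonds that the left-hand side does not have: C4-C8 and N2-C6. No bond is gone outright. C4-N3, triple on the left, is a double bond on the right, and C8-C6 drops to a single bond.

The one change between the members is the group on C6. In the cyanomethyl member, a methylene carbon on C6 bears a cyano group. In the methoxycarbonyloxy member, an oxygen atom on C6 is bonded to a carbonyl carbon that bears a methoxy group. In both members this group sits directly on C6, an atom whose bonds change: on the left at one end of the alkene, on the right at the ring carbon bonded to N2 and C8.

The reaction energies compared are electronic ones, from the single level B3LYP-D3(BJ)/def2-SVP; the same structures, those optimised in the gas phase, are used in both media; one definition serves both members: right-hand side less left-hand side, taken between the separate, relaxed molecules of the two sides; lower means further towards the negative; at 1.0 kcal/mol or less apart, two reaction energies are too close to call.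

For the reaction energy in the gas phase the calculation returns -70.1 kcal/mol for the cyanomethyl member and -72.6 kcal/mol for the methoxycarbonyloxy member: a difference of 2.5 kcal/mol, and the methoxycarbonyloxy member lies lower.

Taken in a conductor-like polarizable continuum model of toluene, the reaction energy is -69.5 kcal/mol in the cyanomethyl member's case and -72.0 kcal/mol in the methoxycarbonyloxy member's: a difference of 2.5 kcal/mol, and the methoxycarbonyloxy member lies lower.

On paper, the methoxycarbonyloxy member's reaction forwards and the cyanomethyl member's backwards add up to an exchange, whose energy is the methoxycarbonyloxy member's reaction energy less the cyanomethyl member's.

The step from the gas phase to the conductor-like model of toluene changes the reaction energy of the cyanomethyl member by +0.6 kcal/mol and that of the methoxycarbonyloxy member by +0.6 kcal/mol: the difference stays at -2.5 kcal/mol, the same to the tenth.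

From 213 reactions of this class 178 pairs were formed and counted: signs aside, the median is 0.7 kcal/mol for a reaction energy's shift and 0.4 kcal/mol for a difference's change, and 0.6 kcal/mol bounds the change in eight pairs out of ten; a lower member is named in the gas phase in 123 pairs; in the conductor-like model of toluene that member stays lower in 114, gives way in none, and the call is too close in 9; the pairs counted for the class include this pair.

For one more pair from the class, the difference in the conductor-like model of toluene can be put equal to the one in the gas phase, a rule that is off by 0.6 kcal/mol or less eight times out of ten; the lower member stays the lower in 114 of 123 pairs that can be ranked; a difference changes by 0.4 kcal/mol in the median, a reaction energy on its own shifts by 0.7 kcal/mol: more, though not twice as much; whether the continuum model is right in itself, these counts do not say.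

The rule holds exactly here: the difference is the same to the tenth at both settings; the ranking is the same both times: the methoxycarbonyloxy member lies lower in the gas phase and in the conductor-like model of toluene.

How often such an estimate holds was counted on some computed cases of the class; for further cases it may hold less often.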